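Both reactions start from a four-membered ring of three carbons and one nitrogen, and in both a trifluoromethyl group stands on the ring carbon that is double-bonded to nitrogen. With the propanoyl group the step is drawn as `CCC(=O)[C@H:4]1[CH2:7][C:2](C(F)(F)F)=[N:8]1>>CCC(=O)/[CH:4]=[N:8]/[C:2](C(F)(F)F)=[CH2:7]`, and with the 3,5-difluorophenyl group as `Fc1cc(F)cc([C@@H:4]2[CH2:7][C:2](C(F)(F)F)=[N:8]2)c1>>Fc1cc(F)cc(/[CH:4]=[N:8]/[C:2](C(F)(F)F)=[CH2:7])c1`. The bond changes are common to the two: C7-C4 breaks, C7-C2 rises to a double bond, N8-C4 rises to a double bond, and C2-N8 drops to a single bond.

The one change is the group on C4. C7, C2 and N8 carry the same substituents in both reactants. The propanoyl group is attached through its carbonyl carbon, the 3,5-difluorophenyl group through a carbon of its six-membered ring. Carbon C4 loses a bond in this step, and the varied group stands directly on it. Three questions are open. How high is the barrier with each group? How far has C7-C4 come at each transition state? And where does each step end?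

The setting, unless another is named: electronic energy, ωB97M-V/def2-TZVP//B3LYP-D3(BJ)/def2-SVP, the gas phase, with a barrier measured from the reactant at its lowest located minimum. For the barrier, the calculation has this result: going from the propanoyl member to the 3,5-difluorophenyl member lowers the barrier in electronic energy above the reactant at its lowest located minimum at ωB97M-V/def2-TZVP//B3LYP-D3(BJ)/def2-SVP in the gas phase by 4.6 kcal/mol, from 35.5 kcal/mol to 30.9 kcal/mol.

Now the two transition states. At the saddle point of the propanoyl member, the carbonyl group on C4 is s-trans, with its oxygen away from the forming double bond N8-C4. The bond to ask about is the one that has the varied group at one end, C7-C4. Bond orders are Wiberg bond orders in the IAO basis, at B3LYP-D3(BJ)/def2-SVP. How far has this bond gone at the saddle point? In the optimised structures, the share of its change in bond order that C7-C4 has made at the transition state of the propanoyl member, 43%, and that at the transition state of the 3,5-difluorophenyl member, 45%, are about the same. As for the place of the saddle point along the path, the transition state is central in both members.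

Each step ends in an open chain, with a carbon-nitrogen double bond at C4 and a methylene end at C2. Between the two ends of each path, the calculation finds that the reaction energy in electronic energy between the reactant and the product, each at its lowest located minimum at ωB97M-V/def2-TZVP//B3LYP-D3(BJ)/def2-SVP in the gas phase for the propanoyl member, -4.0 kcal/mol, is higher than that for the 3,5-difluorophenyl member, -7.5 kcal/mol.

The structures come from a method with energies of its own. With those energies, the barrier in electronic energy above the reactant at its lowest located minimum at B3LYP-D3(BJ)/def2-SVP in the gas phase for the propanoyl member, 31.7 kcal/mol, is higher than that for the 3,5-difluorophenyl member, 26.7 kcal/mol.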